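Read the drawing before anything else: `CC(=O)OC[C:3]#[N+:4][N-:1][C:2](C)=[O:9]>>CC(=O)OC[c:3]1[o:9][c:2](C)[n:1][n:4]1`. C3 is triply bonded to N4, which carries a formal plus charge, and the neighbouring N1 carries a formal minus charge. N1 bears an acetyl group: C2 is its carbonyl carbon, O9 is its oxygen, and a methyl group sits on C2. On its other side, C3 bears a methylene group, and that methylene carries the ester group, which appears unaltered on both sides of the arrow. So C3 and O9 are the two ends of a chain of five atoms running C3, N4, N1, C2, O9. Joining those ends gives C3-O9, the one new bond in the drawing. The product ring has five atoms: two carbons, two nitrogens and one oxygen. The formal charges are gone from the product side.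

As drawn, from left to right, this step is a ring closure of an N-acyl nitrile imine to a 1,3,4-oxadiazole.

As a synthetic chemist, I want one number for my notebook, yet one saddle point can carry several. How high is the climb to this ring? Where does the count begin? How far does the figure move when the same geometries are scored by other methods?

The terms come ahead of any figure. Energies are given in electronic energy at ωB97M-V/def2-TZVP//B3LYP-D3(BJ)/def2-SVP in the gas phase, unless something else is named, and a barrier is counted from the reactant at its lowest located minimum. On those terms, the climb to the saddle point comes out as a 4.1 kcal/mol barrier in electronic energy above the reactant at its lowest located minimum at ωB97M-V/def2-TZVP//B3LYP-D3(BJ)/def2-SVP in the gas phase.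

One molecule goes in, so there are two ends of one path to consider and a pair of partners plays no part. The minimum at the reactant end of the path is a starting point of its own, and the calculation counts from it as well. That count gives a 4.1 kcal/mol barrier in electronic energy above the minimum at the reactant end of the path at ωB97M-V/def2-TZVP//B3LYP-D3(BJ)/def2-SVP in the gas phase.

Next comes the choice of method, with the structures left alone. With the saddle point and the minima on both sides kept as optimised at B3LYP-D3(BJ)/def2-SVP, the barrier in electronic energy above the reactant at its lowest located minimum in the gas phase comes to 6.2 kcal/mol at B3LYP-D3(BJ)/def2-SVP, 5.2 kcal/mol at B3LYP/6-31G(d), 5.5 kcal/mol at ωB97X-D/6-311+G(d,p) and 4.1 kcal/mol at ωB97M-V/def2-TZVP. For one pair of those methods, going from B3LYP-D3(BJ)/def2-SVP to ωB97X-D/6-311+G(d,p)//B3LYP-D3(BJ)/def2-SVP, in electronic energy in the gas phase, moves the barrier, counted from the reactant at its lowest located minimum, by 0.7 kcal/mol, which counts as about the same.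

That leaves the end of the step, the closed ring itself. The step has a reaction energy in electronic energy between the minima at the two ends of the path at B3LYP-D3(BJ)/def2-SVP in the gas phase that comes to -33.7 kcal/mol. The ring closure shows a reaction energy in electronic energy between the minima at the two ends of the path at ωB97M-V/def2-TZVP//B3LYP-D3(BJ)/def2-SVP in the gas phase that comes to -42.8 kcal/mol.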